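Look at the groups in `C[C:9]1=[CH:3][C:4](=O)[C@@:2]1(C)Br>>C/[C:9]([CH:3]=[C:4]=O)=[C:2](/C)Br`. On the left sits a four-membered ring with a ketone in it. C2 carries a methyl group and a bromine, and it is bonded straight to the carbonyl carbon C4. Next door, C3 carries one hydrogen and C9 carries a methyl group, and those two share the ring double bond.

As drawn, from left to right, this step is an electrocyclic ring opening of a cyclobutenone to a vinylketene.

Reading the two drawings against each other, C4-C2 breaks. C4-C3 rises to a double bond, C9-C2 rises to a double bond, and C3-C9 drops to a single bond.

When someone quotes the barrier for a step like this one, which number am I being handed? How high does the saddle point stand over the ring, how many figures can that one saddle point carry, and where does the open chain end up relative to the ring?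

What follows is electronic energy at ωB97M-V/def2-TZVP on geometries from B3LYP-D3(BJ)/def2-SVP in the gas phase wherever nothing else is named, with each barrier counted from the reactant at its lowest located minimum. The step faces a 30.3 kcal/mol barrier in electronic energy above the reactant at its lowest located minimum at ωB97M-V/def2-TZVP//B3LYP-D3(BJ)/def2-SVP in the gas phase.

Now the corrections, one kind of energy at a time. Putting in zero-point energy gives a 28.8 kcal/mol barrier in electronic energy with zero-point energy above the reactant at its lowest located minimum at ωB97M-V/def2-TZVP//B3LYP-D3(BJ)/def2-SVP in the gas phase. Enthalpy comes next, with a 28.7 kcal/mol barrier in enthalpy above the reactant at its lowest located minimum at ωB97M-V/def2-TZVP//B3LYP-D3(BJ)/def2-SVP in the gas phase.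

The quantity that goes into a rate equation is the work of bringing molecules to the top of the pass at fixed temperature and pressure.

The harmonic treatment gives a 28.7 kcal/mol barrier in free energy (harmonic, 1 atm) above the reactant at its lowest located minimum at ωB97M-V/def2-TZVP//B3LYP-D3(BJ)/def2-SVP in the gas phase. Handling the low modes after Grimme gives a 28.7 kcal/mol barrier in free energy (low modes after Grimme, 1 atm) above the reactant at its lowest located minimum at ωB97M-V/def2-TZVP//B3LYP-D3(BJ)/def2-SVP in the gas phase. For the correction by itself, going from electronic energy to free energy (low modes after Grimme, 1 atm) at B3LYP-D3(BJ)/def2-SVP in the gas phase lowers the barrier, counted from the reactant at its lowest located minimum, by 1.6 kcal/mol. Switching the standard state gives a 28.7 kcal/mol barrier in free energy (harmonic, 1 M) above the reactant at its lowest located minimum at ωB97M-V/def2-TZVP//B3LYP-D3(BJ)/def2-SVP in the gas phase for the harmonic treatment and a 28.7 kcal/mol barrier in free energy (low modes after Grimme, 1 M) above the reactant at its lowest located minimum at ωB97M-V/def2-TZVP//B3LYP-D3(BJ)/def2-SVP in the gas phase for the Grimme treatment.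

That leaves the far end of the path. The reaction carries a reaction energy of 2.8 kcal/mol in electronic energy between the minima at the two ends of the path at B3LYP-D3(BJ)/def2-SVP in the gas phase. It also carries a reaction energy of 4.1 kcal/mol in electronic energy between the minima at the two ends of the path at ωB97M-V/def2-TZVP//B3LYP-D3(BJ)/def2-SVP in the gas phase.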